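Note to self, on what "the barrier" means for one saddle point.

Bonds to make in `C/[CH:6]=[N+:4](/C)[O-:3].C[C:2](C)=[CH:1]C(F)(F)F>>C[C@H:6]1[N:4](C)[O:3][C:2](C)(C)[C@H:1]1C(F)(F)F`: C6-C1 forms and O3-C2 forms. Breaking here means giving up two double bonds: C6-N4 drops to a single bond, and C1-C2 drops to a single bond as well. As drawn, from left to right, this step is a 1,3-dipolar cycloaddition of a nitrone to an alkene.

Reading the partners: C6 carries a methyl group and a hydrogen, N4 carries a methyl group and the formal plus charge, and O3 carries the formal minus charge. On the alkene, C2 holds two methyl groups, while C1 holds a hydrogen and the trifluoromethyl group. The product is a neutral ring of five atoms, running C6, N4, O3, C2, C1. The saddle point in these notes is the exo one, with trifluoromethyl as the reference group.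

So, the open questions. How high is that saddle point? Counted from where? What happens to the number when the structures stay put and only the energy method changes? And where does the step end up?

To fix the convention: here the level is ωB97M-V/def2-TZVP//B3LYP-D3(BJ)/def2-SVP in the gas phase, energies are told in electronic energy and a barrier is measured from the separated molecules, save where something else is named. On that footing the saddle point has a barrier of 15.2 kcal/mol at ωB97M-V/def2-TZVP//B3LYP-D3(BJ)/def2-SVP in the gas phase, in electronic energy, above the separated molecules.

The two partners also form a complex, and that minimum at the reactant end of the path is a second possible zero. Counting the same saddle point from there, the climb comes out as a barrier of 22.2 kcal/mol at ωB97M-V/def2-TZVP//B3LYP-D3(BJ)/def2-SVP in the gas phase, in electronic energy, above the complex of the two partners.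

The method that optimised the geometries has its own gap between these two zeros, worth noting separately. In numbers, counted from the complex of the two partners the barrier in electronic energy at B3LYP-D3(BJ)/def2-SVP in the gas phase is 10.7 kcal/mol higher than counted from the separated molecules. One caution: in a basis of this size each partner borrows the other's basis functions once the two are close, which lowers the complex and the transition state by a few kcal/mol against the separated molecules (basis-set superposition).

Now hold the structures fixed and swap the energy method alone. Written side by side, one set of structures, the saddle point and the minima on both sides as optimised at B3LYP-D3(BJ)/def2-SVP, gives a barrier in electronic energy above the separated molecules in the gas phase of 8.5 kcal/mol at B3LYP-D3(BJ)/def2-SVP, 19.3 kcal/mol at B3LYP/6-31G(d), 16.3 kcal/mol at M06-2X/def2-TZVP, 15.0 kcal/mol at PBE0-D3(BJ)/def2-TZVP and 15.2 kcal/mol at ωB97M-V/def2-TZVP.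

Each shift against the geometry's own method deserves its own line. To begin with, going from B3LYP-D3(BJ)/def2-SVP to B3LYP/6-31G(d)//B3LYP-D3(BJ)/def2-SVP, in electronic energy in the gas phase, raises the barrier, counted from the separated molecules, by 10.8 kcal/mol. Next, going from B3LYP-D3(BJ)/def2-SVP to M06-2X/def2-TZVP//B3LYP-D3(BJ)/def2-SVP, in electronic energy in the gas phase, raises the barrier, counted from the separated molecules, by 7.8 kcal/mol. And going from B3LYP-D3(BJ)/def2-SVP to PBE0-D3(BJ)/def2-TZVP//B3LYP-D3(BJ)/def2-SVP, in electronic energy in the gas phase, raises the barrier, counted from the separated molecules, by 6.5 kcal/mol.

Last question, the end of the path. The step has a reaction energy of -24.5 kcal/mol at ωB97M-V/def2-TZVP//B3LYP-D3(BJ)/def2-SVP in the gas phase, in electronic energy, between the minima at the two ends of the path. The same step shows a reaction energy of -18.1 kcal/mol at B3LYP-D3(BJ)/def2-SVP in the gas phase, in electronic energy, between the minima at the two ends of the path.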